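`CO[c:4]1[cH:5][cH:3]o[cH:6]1.CC(=O)OC[CH:8]=[O:1]`

The question is what putting a difluoromethyl group in place of an acetoxymethyl group on C8 of the aldehyde does to its cycloaddition with the methoxyfuran, in barrier and in transition state.

The furan `CO[c:4]1[cH:5][cH:3]o[cH:6]1` carries its methoxy group on C4, and the ring oxygen is bonded to C3 and to C6. The aldehyde `CC(=O)OC[CH:8]=[O:1]` of the acetoxymethyl member has that group directly on the carbonyl carbon C8, and the aldehyde `[O:1]=[CH:8]C(F)F` of the difluoromethyl member has its group on C8 too. The reaction as drawn is `CO[c:4]1[cH:5][cH:3]o[cH:6]1.CC(=O)OC[CH:8]=[O:1]>>CO[C:4]1=[CH:5][C@H:3]2O[C@@H:6]1[O:1][C@@H:8]2COC(C)=O`. Two bonds form, C3-C8 and C6-O1, and the aldehyde comes to bridge the two furan carbons beside the ring oxygen. C8-O1 drops to a single bond and C5-C4 rises to a double bond. The varied group sits on an atom that gains a bond. In the difluoromethyl group the two fluorines stand on the carbon attached to C8; in the acetoxymethyl group that carbon is a methylene bearing the ester oxygen.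

From these structures the forecaster reasoned that the furan would give electrons to the carbonyl, and that any group making the carbonyl a better acceptor would bring the barrier down. It expected the two fluorines to drain electron density from the carbonyl by induction. The forecaster judged the pull of the acetoxymethyl group to be weaker, in the mistaken belief that its oxygen was one bond farther from C8; in fact that oxygen is the same number of bonds from C8 as the fluorines are. The forecaster expected the difluoromethyl member to have the lower barrier, and it guessed a figure for the gap between the two.

Unless the sentence names something else, read every energy as electronic energy at ωB97M-V/def2-TZVP on geometries from B3LYP-D3(BJ)/def2-SVP in the gas phase and every barrier as measured from the separated molecules. The blind forecast that the difluoromethyl member would have the lower barrier holds: the barrier in electronic energy above the separated molecules at ωB97M-V/def2-TZVP//B3LYP-D3(BJ)/def2-SVP in the gas phase for the acetoxymethyl member, 23.3 kcal/mol, is higher than that for the difluoromethyl member, 17.3 kcal/mol. On the size of the gap, the blind forecast of 2.5 kcal/mol for the gap by which the difluoromethyl member would lie below the other, both barriers taken in electronic energy above the separated molecules at ωB97M-V/def2-TZVP//B3LYP-D3(BJ)/def2-SVP in the gas phase, came out 3.5 kcal/mol too small. In the calculation, the barrier in electronic energy above the separated molecules at ωB97M-V/def2-TZVP//B3LYP-D3(BJ)/def2-SVP in the gas phase of the acetoxymethyl member lies 6.0 kcal/mol above that of the difluoromethyl member.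

Next come the transition states. The one of the difluoromethyl member is exo, with the reacting atoms in a ring of six atoms, and the one of the acetoxymethyl member is exo, with a ring of six atoms. The bond to ask about next is C3-C8, which joins the changed atom to the furan, and then C6-O1, which closes the ring at the carbonyl oxygen. Bond orders are Wiberg bond orders in the IAO basis, at B3LYP-D3(BJ)/def2-SVP. Set side by side, the two members are about the same in the C3-C8 distance, the C6-O1 distance, the share of its change in bond order that C3-C8 has made and the share of its change in bond order that C6-O1 has made, all at the transition state. Taken one member at a time, C3-C8 is further along than C6-O1 at the transition state of the acetoxymethyl member, and at the transition state of the difluoromethyl member, C6-O1 is less advanced than C3-C8. Along the path, the transition state is central in both members.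

At the product side of the step, the reaction energy in electronic energy between the separate, relaxed molecules of the two sides at ωB97M-V/def2-TZVP//B3LYP-D3(BJ)/def2-SVP in the gas phase for the difluoromethyl member, -11.2 kcal/mol, is lower than that for the acetoxymethyl member, -5.8 kcal/mol. One last comparison of the barriers: the barrier in electronic energy above the separated molecules at B3LYP-D3(BJ)/def2-SVP in the gas phase for the difluoromethyl member, 14.6 kcal/mol, is lower than that for the acetoxymethyl member, 20.5 kcal/mol.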